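In `[H]/[N:7]=[CH:8]\[CH:5]=[C:1]=N>>N=[C:1]1[CH:5]2[NH:7][CH:8]12` two bonds form, C8-C1 and C5-N7, and none breaks. As drawn, the reactant is an open chain with an imine group at one end and a cumulated carbon-carbon-nitrogen unit carrying a terminal nitrogen at the other. The product is a bicycle of two fused three-membered rings, one of them holding a ring nitrogen, with an exocyclic imine group on a ring carbon.

The IAO charges on the labelled atoms, at B3LYP-D3(BJ)/def2-SVP, in e, each at the reactant end of the path, at the transition state and at the product end: C1 0.24, 0.15, 0.15; C5 -0.31, -0.18, -0.06; N7 -0.43, -0.37, -0.38; C8 0.05, 0.00, -0.09. C5 is the methine carbon in the middle of the chain, placed between the imine carbon and the cumulated carbon of the reactant, and among the labelled atoms C5 has become more positive by 0.13 e on the way to the transition state, more than any other.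

Once more in the order reactant end of the path, transition state, product end, the bonds that change have these Wiberg orders (IAO basis, at B3LYP-D3(BJ)/def2-SVP): C8-C1 0.01, 0.75, 1.00; C5-N7 0.06, 0.52, 0.99; C5-C1 1.68, 1.32, 1.01; C8-N7 1.90, 1.33, 0.99. C8-C1 joins the imine carbon to the cumulated carbon that keeps the terminal nitrogen, while C5-N7 joins the central methine carbon to the imine nitrogen that bears a hydrogen. In the calculation, among the bonds that form or break the one furthest along at the transition state is C8-C1, which forms, at 75% of its change in bond order; the one least far along is C5-N7, which forms, at 50%. A synchronicity of 1 would mean that the bonds that form or break (C8-C1 and C5-N7) have all gone through the same share of their change in bond order at the transition state; it is 0.80, and the bonds that only change their order are not counted in it. In the drawn product C5 is a bridgehead carbon shared by both small rings, bonded to the ring nitrogen and to the carbon of the exocyclic imine group. Added up over the changing bonds that end at one atom, the Wiberg orders at the reactant end of the path, at the transition state and at the product end come to: C5 (C5-N7 and C5-C1): 1.74, 1.84, 2.00, at the transition state neither lowest nor highest by as much as 0.10. The reacting atoms C1, C5, N7 and C8 make up a ring of four atoms at the transition state, and for the passage through it the computed result is an 80.0 kcal/mol barrier in electronic energy above the minimum at the reactant end of the path at ωB97M-V/def2-TZVP//B3LYP-D3(BJ)/def2-SVP in the gas phase.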